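How high is the climb for this step, and how long are the two changing bonds at its transition state: `C1[N:7](C[C@H]2C[C@H](N(C2=O)C)c2ccc(cc2)OC)CCCC1.[Br:9][CH2:6]C=C>>C1C[N+:7]([CH2:6]C=C)(C[C@H]2C[C@H](N(C)C2=O)c2ccc(cc2)OC)CCC1.[Br-:9]`?

The forecaster reasoned that two neutral molecules would become a cation and a bromide anion, and that only the attraction within that pair would stabilise the growing charge separation. The drawing shows an SN2 attack on an alkyl halide by a tertiary amine.

Look at the drawn structures. N7 carries three carbon substituents, and C6 sits between Br9 and the vinyl group. N7-C6 forms and C6-Br9 breaks, which leaves a positive formal charge on N7 and bromide as the anion.

The forecaster expected bromide to be a good leaving group and the carbon-bromine bond to be weak. It reasoned that the vinyl group should stabilise the carbon at the transition state, and that the trialkyl nitrogen should be a strong nucleophile. It thought the groups on N7 would work against this as C6 came close. The forecaster reasoned that the free energy barrier should be an electronic barrier plus the cost of bringing two molecules together at the standard state. For the geometry, the forecaster argued that the demand for charge separation would stretch C6-Br9 beyond its normal length. It expected N7-C6 to be fairly advanced but clearly longer than a normal ammonium bond, with the groups on N7 holding it back.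

Now set those thoughts beside the calculation. OrbMol v2 (a neural network potential) produced both energies and geometries. Throughout what comes next, barriers count from the isolated molecules, in gas-phase free energy (low modes after Grimme, at 298 K and 1 atm), where nothing else is named. For this step the climb comes out as a 34.3 kcal/mol barrier. The blind forecast of 23.0 kcal/mol for the barrier turned out 11.3 kcal/mol too low. A single initial conformer stands behind the barrier.

Next come the two bonds. GFN2-xTB provided both the charges and the Wiberg bond orders. Take the breaking bond. The allyl bromide, on the reactant side, has C6-Br9 of length 1.96 Å at the path's reactant end. The saddle point has C6-Br9 at 2.54 Å at the saddle. The guess of 2.50 Å for C6-Br9 was 0.04 Å too short. Beside that length stands C6-Br9 with a bond order of 0.47.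

Now the forming bond, on the other side of the picture. The product has N7-C6 measuring 1.53 Å in the path's last minimum. At the saddle point the computation finds N7-C6 with a bond order of 0.32 at the saddle, and that bond order goes with N7-C6 of length 2.03 Å at the saddle. The forecast of 2.08 Å for N7-C6 turned out 0.05 Å too long. The potential was trained to match ωB97M-V with def2-TZVPD.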